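`CC(C)(C(=O)C(F)(F)F)[C:7]#[CH:6].C[S:1][OH:8]>>CC(C)(C(=O)C(F)(F)F)[C:7](=[CH2:6])[S@:1](C)=[O:8]`

`CCC(C)(C)[C:7]#[CH:6].C[S:1][OH:8]>>CCC(C)(C)[C:7](=[CH2:6])[S@:1](C)=[O:8]`

The two reactions shown share their class: either one, taken from left to right as drawn, is a syn addition of a sulfenic acid to an alkyne over five centres, giving the vinyl sulfoxide.

One change separates the two: the trifluoroacetyl member carries a trifluoroacetyl group where the ethyl member carries an ethyl group. On the left-hand side of each reaction stand two molecules. One is a terminal alkyne, with C6 as the end carbon holding its hydrogen and C7 as the inner alkyne carbon. The other is the sulfenic acid, the same molecule in both members, with a methyl group on S1 and the hydrogen H8 on O8. The right-hand side of each is one molecule, the vinyl sulfoxide. Two bonds are new there: C6-H8, which makes C6 a methylene end, and C7-S1, which puts the sulfur on the inner carbon. O8-H8 is lost. C6-C7, triple on the left, is double on the right, and the sulfur-oxygen link, single on the left, is double on the right. The changed group stands on neither C6 nor C7. On the left it is attached to the carbon bonded to C7, next to a reacting atom, through its carbonyl carbon in the trifluoroacetyl member and through its methylene carbon in the ethyl member. On the right it stands on that same carbon, now bonded to the alkene carbon C7 bearing S1.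

Structures are not part of the comparison: reactants and products are those of B3LYP-D3(BJ)/def2-SVP, and so are the harmonic frequencies; right-hand side less left-hand side, taken between the separate, relaxed molecules of the two sides: that is either member's reaction energy; what is compared throughout is the reaction energy at B3LYP-D3(BJ)/def2-SVP in the gas phase; two reaction energies within 1.0 kcal/mol of each other are too close to call; otherwise the more negative one is named as the lower; the conditions behind a free energy are an ideal gas at 1 atm for each molecule, and 298.15 K; a product that is one molecule has less free motion than the two reactants had, and only the free energy counts that loss of entropy.

The trifluoroacetyl member's reaction energy in electronic energy amounts to -30.8 kcal/mol, the ethyl member's to -24.9 kcal/mol, so that the trifluoroacetyl member lies 5.9 kcal/mol lower.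

The reaction energies in free energy are -13.3 kcal/mol (the trifluoroacetyl member) and -8.9 kcal/mol (the ethyl member): the trifluoroacetyl member is lower in reaction energy by 4.4 kcal/mol.

Run the ethyl member's reaction forwards and the trifluoroacetyl member's backwards, on paper: the energy of that exchange is the ethyl member's reaction energy less the trifluoroacetyl member's.

As the kind of energy changes, the trifluoroacetyl member's reaction energy shifts by +17.5 kcal/mol, the ethyl member's by +16.0 kcal/mol; that takes the difference from +5.9 kcal/mol to +4.4 kcal/mol: a change of 1.5 kcal/mol.

From 172 reactions of this class 217 pairs were formed and counted: this change of the kind of energy shifts a reaction energy by 14.9 kcal/mol and the difference within a pair by 0.4 kcal/mol, median sizes; in eight pairs out of ten the difference changes by at most 0.8 kcal/mol; ranking is possible in electronic energy for 144 pairs: in free energy the ranking comes out the same in 135, opposite in none, too close to call in 9; this pair is part of that count.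

If the pair is a new one of this class, take the difference as it stands in electronic energy and use that value in free energy: eight pairs out of ten stay within 0.8 kcal/mol; in 135 of the 144 ranked pairs the lower member stays the same; one reaction energy alone shifts by 14.9 kcal/mol in the median, at least double the 0.4 kcal/mol of a difference; the 0.8 kcal/mol reflects how the differences scatter, not how accurate the harmonic treatment is.

In this pair the difference changes by 1.5 kcal/mol, outside the rule's 0.8 kcal/mol; the trifluoroacetyl member stays the lower member, in electronic energy and in free energy.

How often such an estimate holds was counted on some computed cases of the class; for further cases it may hold less often.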